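Start with what sits on and next to the reacting atoms in this reaction: `O=c1o[cH:5][c:3](-c2ccccc2)[cH:8][cH:7]1.C[C:2]#[CH:1]>>C[C:2]1=[CH:1][C@H:7]2C(=O)O[C@@H:5]1[C:3](c1ccccc1)=[CH:8]2`. The step drawn here, read from left to right, is a Diels-Alder reaction of a 2-pyrone with an alkyne.

What do you see in the pyrone? Its ring holds one oxygen and five carbons, and the carbonyl carbon is bonded to that ring oxygen. C5 bears one hydrogen and is bonded directly to the ring oxygen. C7 also bears one hydrogen, and its neighbour on one side is the carbonyl carbon. Between these two atoms stand C3 and C8: C3 carries the phenyl group, and C8 carries a hydrogen. Written with localised bonds, the pyrone has double bonds at C3-C5 and C7-C8, and a single bond at C8-C3.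

And the alkyne? It is a terminal one: C1 bears a hydrogen, and C2 bears the methyl group.

Which bonds change? Two bonds form. C7-C1 joins the hydrogen-bearing alkyne carbon to the pyrone carbon beside the carbonyl group, and C5-C2 joins the methyl-bearing alkyne carbon to the pyrone carbon beside the ring oxygen. C3-C5 drops to a single bond, C7-C8 drops to a single bond, and C8-C3 rises to a double bond. C1-C2, a triple bond in the alkyne, is a double bond in the product.

What is new in the product? It has a six-membered all-carbon ring, bridged across C5 and C7 by the lactone unit: the oxygen on C5, the carbonyl carbon on C7. Each of these two bridgehead atoms bears one hydrogen.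

Gas phase, electronic energies, barriers from the separated molecules; the geometries come from B3LYP-D3(BJ)/def2-SVP. This step's barrier reads 28.0 kcal/mol at B3LYP/def2-SVP and 18.9 kcal/mol at B3LYP-D3(BJ)/def2-SVP, a move by -9.1 kcal/mol. In its class, 163 steps computed alike, the same change comes to -9.9 kcal/mol in the median and to between -11.0 kcal/mol and -8.7 kcal/mol in eight of ten: this step lies inside that span. For a next step of this class computed alike: add the class's median to the barrier at B3LYP/def2-SVP and allow for 1.2 kcal/mol: in eight of ten or more of these steps the sum lay that near the barrier at B3LYP-D3(BJ)/def2-SVP. This step's own sum, 18.1 kcal/mol, misses its barrier at B3LYP-D3(BJ)/def2-SVP by 0.8 kcal/mol: within the allowance; taken as it is, the barrier at B3LYP/def2-SVP misses that at B3LYP-D3(BJ)/def2-SVP by 9.1 kcal/mol; this step is one of the 163 steps counted.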